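`C/[CH:8]=[NH+:6]/[CH-:4]N.C[CH2:2]O`

A methyl group and a hydrogen sit on C8, an amino group and a hydrogen on C4, and a methyl group, a hydroxyl group and a further hydrogen beside H2 on C2, in the step `C/[CH:8]=[NH+:6]/[CH-:4]N.C[CH2:2]O>>C[CH2:8][NH:6][CH:4](N)[CH:2](C)O`. The bonds that change in this step: a carbon-carbon bond forms, a carbon-hydrogen bond forms, a carbon-hydrogen bond breaks and a carbon-nitrogen double bond becomes a single bond; the members of its class, steps that start from two molecules, drawn from a public data set and recomputed here, share this pattern. For the class it counts which bonds change and which of them share an atom, nothing else in the molecules; no member has more than 10 non-hydrogen atoms.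

What are the two molecules? One, `C/[CH:8]=[NH+:6]/[CH-:4]N`, is a chain of C8, N6 and C4, neutral overall, with a formal positive charge on N6, which bears a hydrogen, and a formal negative charge on C4. C8 and N6 are joined by a double bond, N6 and C4 by a single bond. The other, `CCO`, is ethanol.

Which bonds change between them? C4-C2 forms and joins the two molecules. C2-H2 breaks and C8-H2 forms. C8-N6 drops to a single bond. At the saddle point the reacting atoms C4, C2, H2, C8 and N6 form a ring of five atoms.

What is new in the product? `C[CH2:8][NH:6][CH:4](N)[CH:2](C)O` is one molecule with no formal charges: C8 now bears two hydrogens, N6 is an amine nitrogen bonded to C8 and C4, C4 bears C2, and C2 keeps one hydrogen.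

Both barriers count from the separated molecules, at B3LYP-D3(BJ)/def2-SVP in the gas phase, with geometries and harmonic frequencies of that level; in this class two molecules meet at the saddle point. No vibration is ever at rest; what all of them keep at absolute zero is the zero-point energy, and its change enters the barrier. This step's barrier goes from 19.0 kcal/mol in electronic energy to 17.9 kcal/mol with zero-point energy: by -1.1 kcal/mol. Over 64 counted steps of the class: a median correction of -0.9 kcal/mol, -1.6 kcal/mol to -0.2 kcal/mol for four in five; this step's correction lies inside that range. With 0.9 kcal/mol taken off, the electronic barrier met the barrier with zero-point energy within 0.7 kcal/mol in at least four of five counted steps; the same serves for a further step of the class. 19.0 kcal/mol less 0.9 kcal/mol leaves 18.1 kcal/mol; computed: 17.9 kcal/mol; the gap, 0.2 kcal/mol, lies inside the margin.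

How often such an estimate holds was counted on some computed cases of the class; for further cases it may hold less often.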